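`C[CH:8]=[CH2:9].FC(F)(F)[C:6](=[O:5])[O:1][OH:4]>>C[C@@H:8]1[CH2:9][O:4]1.FC(F)(F)[C:6]([OH:5])=[O:1]`

`C[CH:8]=[CH2:9].C[C:6](=[O:5])[O:1][OH:4]>>C[C@@H:8]1[CH2:9][O:4]1.C[C:6]([OH:5])=[O:1]`

The two reactions drawn here belong to one class: read from left to right, each is an epoxidation of an alkene by a peracid (the Prilezhaev reaction).

The single change between the two structures is the group on C6: a trifluoromethyl group in the trifluoromethyl member, a methyl group in the methyl member. The alkene is propene in both, with its double bond between C8 and C9 and a methyl group on C8. The oxidant is a peracid, trifluoroperacetic acid in the trifluoromethyl member and peracetic acid in the methyl member. In each, C6 is the carbonyl carbon, O5 the carbonyl oxygen, O1 the inner peroxide oxygen and O4 the outer one, which carries H4. Both reactions make the same bond changes. C9-O4 and C8-O4 form, and C9-C8 drops to a single bond. O4-O1 and O4-H4 break, and H4-O5 forms. C6-O5 drops to a single bond, and O1-C6 rises to a double bond. The varied group stands on C6, which keeps its three neighbours throughout, and C6 is bonded directly to O1 and O5. One product is methyloxirane, a three-membered ring of two carbons and one oxygen. The other is a carboxylic acid: trifluoroacetic acid in the trifluoromethyl member, acetic acid in the methyl member.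

The kind of energy and the medium stay the same throughout: electronic energy, in the gas phase; no lower barrier is named where the two lie within 1.0 kcal/mol; a barrier means, for both members, the height above the separated molecules; the energies at both levels rest on the geometries optimised at B3LYP-D3(BJ)/def2-SVP.

The trifluoromethyl member's barrier stands at 21.2 kcal/mol and the methyl member's at 27.9 kcal/mol at M06-2X/def2-TZVP: the two lie 6.7 kcal/mol apart, and the trifluoromethyl member has the lower barrier.

The trifluoromethyl member comes to a barrier of 17.4 kcal/mol at ωB97M-V/def2-TZVP, the methyl member to one of 24.0 kcal/mol: the two lie 6.6 kcal/mol apart, and the trifluoromethyl member has the lower barrier.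

The change from M06-2X/def2-TZVP to ωB97M-V/def2-TZVP moves the trifluoromethyl member's barrier by -3.8 kcal/mol and the methyl member's by -3.9 kcal/mol; taken as the methyl member's barrier less the trifluoromethyl member's, the gap is +6.7 kcal/mol at M06-2X/def2-TZVP and +6.6 kcal/mol at ωB97M-V/def2-TZVP, a move of 0.1 kcal/mol.

Taking the counted pairs of the class together, 570 pairs of 412 reactions, a single barrier moves by a median of 4.1 kcal/mol, the gap of a pair by a median of 0.2 kcal/mol, signs left aside; eight of ten gaps stay within 0.5 kcal/mol; the order that is called at M06-2X/def2-TZVP, in 443 pairs, stands at ωB97M-V/def2-TZVP in 422, is turned round in none and is too close to call in 21; the count takes in this pair too.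

When a further pair of the class is taken up, the gap at ωB97M-V/def2-TZVP is estimated as the gap at M06-2X/def2-TZVP, plus or minus 0.5 kcal/mol in eight cases of ten; against a gap's 0.2 kcal/mol, a barrier's own median move is 4.1 kcal/mol: twice as much or more; the 0.5 kcal/mol comes from the spread of the gaps' moves and says nothing of the error of either level.

With 0.1 kcal/mol, the move of this pair's gap lies within the allowance of 0.5 kcal/mol; the order of the two holds, with the trifluoromethyl member the lower at M06-2X/def2-TZVP as at ωB97M-V/def2-TZVP.

How often such an estimate holds was counted on some computed cases of the class; for further cases it may hold less often.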